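`NC(=O)[CH:6]1[O:2][C:9](=O)[CH2:7]1`

Notes to self, straight off the drawing. C6 carries the primary amide group, attached through the amide carbonyl carbon, and one hydrogen; its neighbour C7 is a bare methylene; C9 is a carbonyl carbon; O2 links C9 to C6. The reaction as drawn: `NC(=O)[CH:6]1[O:2][C:9](=O)[CH2:7]1>>NC(=O)[CH:6]=[CH2:7].O=[C:9]=[O:2]`. A carbon-carbon bond breaks, a carbon-oxygen bond breaks, a carbon-carbon single bond becomes a double bond and a carbon-oxygen single bond becomes a double bond: this step and the other members of its class, steps that start from one molecule, taken from two public data sets and computed anew, share this pattern of bonds. In the steps of one class the same bonds change and the same ones share an atom; the members have at most 9 non-hydrogen atoms. The reactant `NC(=O)[CH:6]1[CH2:7][C:9](=O)[O:2]1` is a beta-lactone, a single molecule with a four-membered ring running C6, O2, C9, C7 and back to C6. The ring is a cyclic ester: C9 holds an exocyclic carbonyl oxygen beside O2. The amide nitrogen bears two hydrogens and stands outside the ring, one carbon away from C6. Two ring bonds break in this step, and they are opposite each other in the ring: C7-C9 and C6-O2. The other two ring bonds, C6-C7 and C9-O2, each rise to a double bond. New in the products are an open-chain alkene and a small molecule: acrylamide `[CH2:7]=[CH:6]C(N)=O`, with the new double bond between the amide-bearing C6 and the methylene end C7, and carbon dioxide `O=[C:9]=[O:2]`, where C9 now bears two double bonds to oxygen, one of them to O2. Electronic energies in the gas phase, barriers from the minimum at the reactant end of the path; both levels on geometries from B3LYP-D3(BJ)/def2-SVP. This step's barrier reads 38.0 kcal/mol at B3LYP-D3(BJ)/def2-SVP and 44.5 kcal/mol at ωB97M-V/def2-TZVP, a move by +6.5 kcal/mol. In its class, 99 steps computed alike, the same change comes to +3.8 kcal/mol in the median and to between +1.7 kcal/mol and +5.4 kcal/mol in eight of ten: this step lies over the upper end of that span. With the median of the class added, the barrier at B3LYP-D3(BJ)/def2-SVP met the one at ωB97M-V/def2-TZVP within 2.1 kcal/mol in eight of ten or more of the counted steps; the same sum and allowance serve for a next step computed alike. If nothing is added, this step's barrier at B3LYP-D3(BJ)/def2-SVP is 6.5 kcal/mol off the one at ωB97M-V/def2-TZVP; the sum with the median, 41.8 kcal/mol, is 2.7 kcal/mol off, outside the allowance. This step belongs to the 99 steps counted.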